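`C/[N+:9]([O-:8])=[CH:7]/C1CC1.CCC[C:3]#[N:1]`

Question: what does exchanging the group on C7 do to the barrier of this ring-forming step, and what does it do at the transition state?

Answer: the cyclopropyl member is drawn as `C/[N+:9]([O-:8])=[CH:7]/C1CC1.CCC[C:3]#[N:1]>>CCC[C:3]1=[N:1][C@H:7](C2CC2)[N:9](C)[O:8]1`, and the cyano member as `C/[N+:9]([O-:8])=[CH:7]/C#N.CCC[C:3]#[N:1]>>CCC[C:3]1=[N:1][C@H:7](C#N)[N:9](C)[O:8]1`. Both start from the same partner, `CCC[C:3]#[N:1]`, which brings the triple bond C3-N1 and a propyl chain on C3. The other molecule carries a double bond C7-N9, a methyl group on N9, a formal plus charge on N9 and a formal minus charge on O8. Two bonds form, C7-N1 and O8-C3. In the drawn product a ring of five atoms is closed: C3, N1, C7, N9 and O8. C7-N9 drops to a single bond, and C3 and N1 are joined by a double bond in the product.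

The two members differ in one group, the one on C7. C7 gains a bond in this step, and the varied group sits directly on that reacting atom. Three questions are open. How high is each barrier? How long is each new bond at the transition state, and how far has it come? Where does each member end?

Energies come next: energies are given in electronic energy at ωB97M-V/def2-TZVP//B3LYP-D3(BJ)/def2-SVP in the gas phase and a barrier is counted from the separated molecules, unless something else is named. In the calculation, from the cyano member to the cyclopropyl member the barrier in electronic energy above the separated molecules at ωB97M-V/def2-TZVP//B3LYP-D3(BJ)/def2-SVP in the gas phase goes down by 3.8 kcal/mol, from 16.6 kcal/mol to 12.8 kcal/mol.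

For the transition states, by bond order is meant the Wiberg bond order in the IAO basis, at B3LYP-D3(BJ)/def2-SVP. The varied group stands on C7. The bond to ask about next is C7-N1: how long is it in each member, and what share of its change in bond order has it made? Then comes O8-C3, at the other end of the forming ring, with the same two questions. The optimised structures answer both: the two members are about the same in the C7-N1 distance, the O8-C3 distance, the share of its change in bond order that C7-N1 has made and the share of its change in bond order that O8-C3 has made, all at the transition state.

Which of the two new bonds has come further within the cyclopropyl member? Here the calculation finds that O8-C3 and C7-N1 are about equally far along at the transition state of the cyclopropyl member.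

Where does each member end? The products are `CCCC1=N[C@H](C2CC2)N(C)O1` and `CCCC1=N[C@H](C#N)N(C)O1`, and as computed, the reaction energy in electronic energy between the separate, relaxed molecules of the two sides at ωB97M-V/def2-TZVP//B3LYP-D3(BJ)/def2-SVP in the gas phase for the cyano member, -25.0 kcal/mol, is higher than that for the cyclopropyl member, -26.5 kcal/mol.

A second pair of barriers stands beside the one above: the barrier in electronic energy above the separated molecules at B3LYP-D3(BJ)/def2-SVP in the gas phase for the cyclopropyl member, 9.8 kcal/mol, is lower than that for the cyano member, 14.4 kcal/mol.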